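`C[N-:5][N+:6]#[C:8]C(F)(F)F.C[C@@H](C(F)(F)F)[CH:3]=[O:9]`

Which bonds have to be made, and which broken, among the labelled atoms C3, N5, N6, C8 and O9? Read them from the structures: `C[N-:5][N+:6]#[C:8]C(F)(F)F.C[C@@H](C(F)(F)F)[CH:3]=[O:9]>>C[C@@H](C(F)(F)F)[C@H:3]1[N:5](C)[N:6]=[C:8](C(F)(F)F)[O:9]1`. The step drawn here, read from left to right, is a 1,3-dipolar cycloaddition of a nitrile imine to a carbonyl group.

What do you have on the left? One molecule, `C[N-:5][N+:6]#[C:8]C(F)(F)F`, is the nitrile imine. N5 carries a methyl group and the formal negative charge, N6 carries the formal positive charge, and C8, triple-bonded to N6, carries a trifluoromethyl group. The other molecule, `C[C@@H](C(F)(F)F)[CH:3]=[O:9]`, is an aldehyde. Its C3 is double-bonded to O9, carries one hydrogen, and is joined to a carbon that bears a methyl group, a trifluoromethyl group and a hydrogen.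

And on the right? You find a single molecule, `C[C@@H](C(F)(F)F)[C@H:3]1[N:5](C)[N:6]=[C:8](C(F)(F)F)[O:9]1`, with a ring of five atoms: C3, N5, N6, C8 and O9. Which bonds are new? There are two: C8-O9 forms, and N5-C3 forms. Which are gone? As drawn, no pair of bonded atoms comes apart. C8-N6, a triple bond on the left, is a double bond in the ring, and O9-C3 drops to a single bond.

What has become of the formal charges? The product is drawn with none. N5 now has three single bonds, to its methyl group, to N6 and to C3. C8 keeps its trifluoromethyl group and now has O9 as a neighbour. C3 carries O9, N5, its hydrogen and the side chain, and it is drawn as a stereocentre with a defined configuration.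

By reaction energy is meant the difference between the separate, relaxed molecules of the two sides; the energies are electronic, in the gas phase; one set of geometries, optimised at B3LYP-D3(BJ)/def2-SVP, serves both levels. From B3LYP-D3(BJ)/def2-SVP to B3LYP-D3(BJ)/def2-TZVP this step's reaction energy goes from -55.6 kcal/mol to -47.7 kcal/mol; that is a shift of +7.9 kcal/mol. In this class, with 67 steps counted, the median shift is +6.4 kcal/mol and eight of ten fall between +5.2 kcal/mol and +7.9 kcal/mol; this step, one of those counted, lies at the upper end of that span. For a further step in this class, its reaction energy at B3LYP-D3(BJ)/def2-SVP plus 6.4 kcal/mol stands for the one at B3LYP-D3(BJ)/def2-TZVP, allowing 1.5 kcal/mol, that span's farthest reach from its median; the margin is on the shift between the two levels alone, not on how accurate either level is. For this step the rule yields -55.6 kcal/mol plus 6.4 kcal/mol, that is -49.2 kcal/mol; the calculation at B3LYP-D3(BJ)/def2-TZVP has -47.7 kcal/mol; the difference, 1.5 kcal/mol, is inside the margin. This step's reaction energy is better taken from ωB97M-V/def2-TZVP, which on the same geometries gives -60.3 kcal/mol.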